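Bonds to be made and broken in `O=[c:9]1[o:5][c:8](-c2ccc(Cc3ccccc3)cc2)[n:7][s:4]1>>O=[C:9]=[O:5].c1ccc(Cc2ccc([C:8]#[N+:7][S-:4])cc2)cc1`: C8-O5 and S4-C9 break, C9-O5 rises to a double bond, and C8-N7 ends as a triple bond. No bond forms between atoms that start apart.

Notes for later, reading the left side atom by atom. The reactant `O=[c:9]1[o:5][c:8](-c2ccc(Cc3ccccc3)cc2)[n:7][s:4]1` is a five-membered ring of S4, N7, C8, O5 and C9. S4 is bonded to N7 and to C9. C9 is the carbonyl carbon: it carries the one unlabelled oxygen by an exocyclic double bond and is also bonded to S4 and O5. O5 links C9 to C8. With the ring written in localised bonds, C8 is joined to N7 by the ring's double bond. C8 also carries the aryl substituent, a benzene ring with a benzyl group at the para position. That substituent has no labels, and none of its bonds changes in this step.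

Now cut the ring at the two breaking bonds, and it comes apart into two fragments. One fragment holds C9, O5 and the exocyclic oxygen: that is `O=[C:9]=[O:5]`, carbon dioxide, with C9 double-bonded to both oxygens. The other holds C8, N7 and S4 as a chain, with the aryl substituent still on C8: `[S-:4][N+:7]#[C:8]c1ccc(Cc2ccccc2)cc1`. The sulfur-nitrogen bond of the ring survives as the end of that chain. As drawn, the chain has a positive formal charge on N7 and a negative one on S4, while the reactant as drawn has no formal charges. One step takes the ring to both products, and the question for these notes is how high its saddle point lies.

Energies are electronic, at B3LYP-D3(BJ)/def2-SVP; the barrier is counted from the minimum at the reactant end of the path; each number in a solvent rests on single points at the gas-phase geometries and is set against the gas phase; 0.5 kcal/mol or less counts as about the same. For this step the calculation finds a barrier of 33.5 kcal/mol in the gas phase. In acetonitrile the conductor-like model lowers the barrier by 1.2 kcal/mol and SMD lowers it by 1.5 kcal/mol. In toluene the conductor-like model lowers the barrier by 0.6 kcal/mol and SMD lowers it by 0.9 kcal/mol. Acetonitrile leaves the barrier 0.6 kcal/mol below where toluene leaves it, both in the conductor-like model. The charges are IAO charges. The labelled atoms are S4, N7, C8, O5 and C9, all of them ring atoms of the reactant as drawn, and at them C8-O5 and S4-C9 break, C9-O5 rises to a double bond and C8-N7 ends as a triple bond. The labelled atoms bear 0.19 e less charge, whatever its sign, at the transition state than at the reactant end of the path. Of every 100 steps computed alike whose labelled atoms bear over 0.10 e less charge, signs aside, at the transition state, acetonitrile in the conductor-like model lowers the barrier in 31, leaves it about the same in 35 and raises it in 34: this step is one of the 31 with the lower barrier; in SMD acetonitrile lowers this step's barrier. On the same geometries the more reliable ωB97M-V/def2-TZVP gives this step a gas-phase barrier of 41.0 kcal/mol.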